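The ring in which the bonds change has four atoms at the saddle point of the step `C[C:4](C)=[CH:2]N.C[C:7](C)=[NH:1]>>C[C:7]1(C)[NH:1][CH:2](N)[C:4]1(C)C`: N1, C2, C4 and C7. What can be read off before any energy is asked for? The molecule `C[C:4](C)=[CH:2]N` carries the double bond C4-C2, with two methyl groups on C4 and an amino group on C2. The molecule `C[C:7](C)=[NH:1]` carries the double bond C7-N1, with two methyl groups on C7 and a hydrogen on N1. Which bonds are at stake? C7-C4 forms, and N1-C2 forms. C4-C2 drops to a single bond, and C7-N1 drops to a single bond. The product `CC1(C)NC(N)C1(C)C` has a four-membered ring holding one nitrogen.

On what structures do the energies rest? The saddle point and the minima on both sides were optimised at B3LYP-D3(BJ)/def2-SVP, and each other level here is a single point on those geometries. Two questions stay open. How high is this barrier? By how much does its number differ from one level to another?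

Barriers are counted from the separated molecules; unless something else is named they are given in electronic energy, in the gas phase, at B3LYP-D3(BJ)/def2-SVP. The differences come before the heights. Going from B3LYP-D3(BJ)/def2-SVP to M06-2X/def2-TZVP//B3LYP-D3(BJ)/def2-SVP, in electronic energy in the gas phase, raises the barrier, counted from the separated molecules, by 4.3 kcal/mol. A careful reader puts the same question to the remaining level. Going from B3LYP-D3(BJ)/def2-SVP to ωB97M-V/def2-TZVP//B3LYP-D3(BJ)/def2-SVP, in electronic energy in the gas phase, raises the barrier, counted from the separated molecules, by 3.4 kcal/mol.

What, then, are the heights themselves, level by level? On the geometries optimised at B3LYP-D3(BJ)/def2-SVP, the saddle point's and those of the minima on both sides, the barrier in electronic energy above the separated molecules in the gas phase comes to 50.6 kcal/mol at B3LYP-D3(BJ)/def2-SVP, 54.9 kcal/mol at M06-2X/def2-TZVP and 54.1 kcal/mol at ωB97M-V/def2-TZVP.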